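Let us draw it on the board: `C[c:3]1[n:5][s:9][c:8](=O)[o:7]1`, a five-membered ring with a methyl group on C3 and an exocyclic oxygen on C8. C3 has N5 and O7 as ring neighbours, C8 sits between O7 and S9, and N5 is joined to S9.

Now the whole step: `C[c:3]1[n:5][s:9][c:8](=O)[o:7]1>>C[C:3]#[N+:5][S-:9].O=[C:8]=[O:7]`. Two bonds break, C3-O7 and S9-C8. C8-O7 rises to a double bond in `O=C=O`. C3-N5 is drawn as a triple bond in `C[C:3]#[N+:5][S-:9]`, which carries the methyl group on C3 and ends in S9.

The saddle point and the minima on both sides are optimised at B3LYP-D3(BJ)/def2-SVP, and every other level here is a single point on those structures. How high is the barrier at the level of the optimisation? What do the other two levels give for the same structures?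

Let us fix the convention: barriers are counted from the reactant at its lowest located minimum; unless something else is named they are given in electronic energy, in the gas phase, at B3LYP-D3(BJ)/def2-SVP. For this ring opening, the calculation gives a barrier of 33.5 kcal/mol in electronic energy above the reactant at its lowest located minimum at B3LYP-D3(BJ)/def2-SVP in the gas phase. The first single point on the board brings a barrier of 36.6 kcal/mol in electronic energy above the reactant at its lowest located minimum at M06-2X/6-311+G(d,p)//B3LYP-D3(BJ)/def2-SVP in the gas phase. The second single point brings a barrier of 40.1 kcal/mol in electronic energy above the reactant at its lowest located minimum at ωB97M-V/def2-TZVP//B3LYP-D3(BJ)/def2-SVP in the gas phase.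

Now the two sides of the reaction, the ring against the separate products. We write down a 15.0 kcal/mol reaction energy in electronic energy between the separate, relaxed molecules of the two sides at B3LYP-D3(BJ)/def2-SVP in the gas phase. Beside it on the board goes a 15.3 kcal/mol reaction energy in electronic energy between the separate, relaxed molecules of the two sides at M06-2X/6-311+G(d,p)//B3LYP-D3(BJ)/def2-SVP in the gas phase. The third entry in this column is a 21.6 kcal/mol reaction energy in electronic energy between the separate, relaxed molecules of the two sides at ωB97M-V/def2-TZVP//B3LYP-D3(BJ)/def2-SVP in the gas phase.

Back to the saddle point, and to each single point set against the level of the optimisation, in the same order. Going from B3LYP-D3(BJ)/def2-SVP to M06-2X/6-311+G(d,p)//B3LYP-D3(BJ)/def2-SVP, in electronic energy in the gas phase, raises the barrier, counted from the reactant at its lowest located minimum, by 3.2 kcal/mol. For the remaining entry, going from B3LYP-D3(BJ)/def2-SVP to ωB97M-V/def2-TZVP//B3LYP-D3(BJ)/def2-SVP, in electronic energy in the gas phase, raises the barrier, counted from the reactant at its lowest located minimum, by 6.6 kcal/mol.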